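In `C=C/[CH:8]=[N+:3](/C)[CH2-:9]` the carbon C8 carries a vinyl group and is bonded to N3, the nitrogen with the methyl group, while the other end of the unit, C9, is a methylene end with no substituent. In `COCC[C:2]#[CH:7]` the triple bond joins C2, which carries a methoxyethyl chain, to C7, which carries hydrogen alone. Each partner thus offers one substituted and one unsubstituted carbon, so the two new bonds can pair these ends in two ways.

The substituted carbon at unsubstituted carbon path, `C=C/[CH:8]=[N+:3](/C)[CH2-:9].COCC[C:2]#[CH:7]>>C=C[C@@H:8]1[N:3](C)[CH2:9][C:2](CCOC)=[CH:7]1`, forms C8-C7 and C9-C2 and gives `C=C[C@H]1C=C(CCOC)CN1C`. The substituted carbon at substituted carbon path, `C=C/[CH:8]=[N+:3](/C)[CH2-:9].COCC[C:2]#[CH:7]>>C=C[C@H:8]1[N:3](C)[CH2:9][CH:7]=[C:2]1CCOC`, forms C8-C2 and C9-C7 and gives `C=C[C@@H:8]1[C:2](CCOC)=[CH:7][CH2:9][N:3]1C`. Both products hold a five-membered ring containing N3, with a double bond between C2 and C7. On both paths C8-N3 drops to a single bond.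

The forecaster reasoned that the vinyl group on C8 would spread electron density into its own double bond, and that this would leave C9 as the more strongly donating end. In the forecaster's view the chain on C2 should push the largest accepting coefficient onto C7, a premise that is probably mistaken, since an alkyl chain is a weak donor and usually puts the larger donating coefficient there instead. The forecaster argued that C9-C7 should then be the leading bond, with C8-C2 as the lagging one. The forecaster thought that this lag would keep the vinyl group and the methoxyethyl chain apart and would mute the cost of joining two substituted carbons. The forecaster expected that joining C8 to C7 and C9 to C2 would match neither set of assumed coefficients and would cost energy. The forecaster judged that both substituents were small and flexible, and that the preference should be real but modest. The forecaster expected that the substituted carbon at substituted carbon path would have the lower barrier.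

What follows is electronic energy at ωB97M-V/def2-TZVP on geometries from B3LYP-D3(BJ)/def2-SVP in the gas phase, with each barrier counted from the separated molecules, wherever nothing else is named. On the ordering of the two barriers, the blind forecast that the substituted carbon at substituted carbon path would have the lower barrier holds: the barrier in electronic energy above the separated molecules at ωB97M-V/def2-TZVP//B3LYP-D3(BJ)/def2-SVP in the gas phase on the substituted carbon at unsubstituted carbon path, 4.3 kcal/mol, is higher than that on the substituted carbon at substituted carbon path, 3.0 kcal/mol. The blind forecast of 1.5 kcal/mol for the gap by which the substituted carbon at substituted carbon path would lie below the other, both barriers taken in electronic energy above the separated molecules at ωB97M-V/def2-TZVP//B3LYP-D3(BJ)/def2-SVP in the gas phase, came out 0.2 kcal/mol too large, which counts as a hit.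

How far have the new bonds come at each saddle point? The reacting atoms form a ring of five atoms on both paths. The bond orders are of Wiberg's kind, in the IAO basis, at B3LYP-D3(BJ)/def2-SVP. The optimised structure of the substituted carbon at unsubstituted carbon path has lengths of 2.50 Å for C8-C7 and 2.36 Å for C9-C2 at the transition state of the substituted carbon at unsubstituted carbon path. In terms of bond order, C8-C7 stands at 19% of its change in bond order, and C9-C2 stands at 24% of its change in bond order. At the transition state of the substituted carbon at unsubstituted carbon path, C9-C2 and C8-C7 are about equally far along.

The saddle point of the substituted carbon at substituted carbon path has lengths of 2.66 Å for C8-C2 and 2.31 Å for C9-C7 at the transition state of the substituted carbon at substituted carbon path. Here C8-C2 stands at 15% of its change in bond order, and C9-C7 stands at 25% of its change in bond order. Placed on the reaction coordinate, the transition state is early in both paths.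

Back to the two barriers as a pair: the barrier in electronic energy above the separated molecules at ωB97M-V/def2-TZVP//B3LYP-D3(BJ)/def2-SVP in the gas phase of the substituted carbon at substituted carbon path lies 1.3 kcal/mol below that of the substituted carbon at unsubstituted carbon path. Of the two routes from the shared starting structures, the substituted carbon at substituted carbon path is favoured over the substituted carbon at unsubstituted carbon path, of the paths computed.

What do the two ring products show? For the overall change, the reaction energy in electronic energy between the separate, relaxed molecules of the two sides at ωB97M-V/def2-TZVP//B3LYP-D3(BJ)/def2-SVP in the gas phase on the substituted carbon at unsubstituted carbon path, -81.0 kcal/mol, and that on the substituted carbon at substituted carbon path, -81.1 kcal/mol, are about the same.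

One further comparison concerns the same two saddle points: the barrier in electronic energy above the separated molecules at B3LYP-D3(BJ)/def2-SVP in the gas phase on the substituted carbon at substituted carbon path, -0.1 kcal/mol, is lower than that on the substituted carbon at unsubstituted carbon path, 2.1 kcal/mol.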